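`CC[CH:7]=[C:6]=O.Fc1cc(F)cc([CH:1]=[O:8])c1>>CC[C@H:7]1[C:6](=O)[O:8][C@@H:1]1c1cc(F)cc(F)c1`

`O=[C:6]=[CH:7]F.Fc1cc(F)cc([CH:1]=[O:8])c1>>O=[C:6]1[C@@H:7](F)[C@H:1](c2cc(F)cc(F)c2)[O:8]1`

As drawn, from left to right, either reaction is a [2+2] cycloaddition of a ketene with a carbonyl compound to a beta-lactone.

What stays the same in both reactions is the aldehyde and the set of atoms that react. The ethyl member and the fluoro member each take a benzene ring bearing a formyl group and two fluorine atoms, with each fluorine meta to the formyl carbon C1, which is doubly bonded to O8. The partner in each case is a ketene: C7 is doubly bonded to the central carbon C6, and C6 is doubly bonded to an unlabelled oxygen. Two bonds form in both reactions. C7-C1 joins the end carbon of the ketene to the aldehyde carbon, and C6-O8 joins the central ketene carbon to the aldehyde oxygen. C7-C6 drops to a single bond, and C1-O8 drops to a single bond.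

The one group that is changed stands directly on C7, an atom of the new bond C7-C1: an ethyl group in the ethyl member, a fluorine atom in the fluoro member. Besides this group, C7 carries one hydrogen.

Each product contains a four-membered ring. Its ring runs from C7 through C6 and O8 to C1 and closes back to C7. In the products, C6 is a carbonyl carbon, C1 bears the difluorophenyl ring and a hydrogen, and both C1 and C7 are drawn with a defined configuration.

Which barrier is the lower is said only for gaps over 1.0 kcal/mol; electronic energy and the level B3LYP-D3(BJ)/def2-SVP apply to every barrier here; either member's barrier starts from the separated molecules; each structure is the one optimised in the gas phase, with the solvent model added by a single-point calculation.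

The barriers in the gas phase are 16.3 kcal/mol for the ethyl member and 5.9 kcal/mol for the fluoro member; the fluoro member's is the lower by 10.4 kcal/mol.

The ethyl member's barrier stands at 15.3 kcal/mol and the fluoro member's at 5.0 kcal/mol in a conductor-like polarizable continuum model of acetonitrile: the fluoro member has the lower barrier, by 10.3 kcal/mol.

Between the gas phase and the conductor-like model of acetonitrile the two barriers move by -1.0 kcal/mol (the ethyl member) and -0.9 kcal/mol (the fluoro member); the gap between the two, counted as the fluoro member's barrier less the ethyl member's, changes from -10.4 kcal/mol to -10.3 kcal/mol, by 0.1 kcal/mol.

Taking the counted pairs of the class together, 455 pairs of 355 reactions, the sizes of the moves have these medians: 0.9 kcal/mol for a barrier, 0.7 kcal/mol for a gap; for eight of ten gaps the move is 1.5 kcal/mol or less; where the gap is called in the gas phase, in 332 pairs, the order holds in the conductor-like model of acetonitrile in 306, turns in 5 and is too close to call in 21; this pair is one of those counted.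

When a further pair of the class is taken up, the gap in the conductor-like model of acetonitrile is usually found within 1.5 kcal/mol of the gap in the gas phase; the barriers themselves move somewhat further: 0.9 kcal/mol in the median against 0.7 kcal/mol, less than twice as far; these numbers leave aside how near the continuum model comes to the truth.

Here the gap moves by 0.1 kcal/mol, which is within the allowance of 1.5 kcal/mol; the pair's order holds: the fluoro member has the lower barrier in the gas phase and in the conductor-like model of acetonitrile.

How often such an estimate holds was counted on some computed cases of the class; for further cases it may hold less often.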